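Which bonds have to be made and broken in `C[C:7]#[N+:3][C-:6](C1CC1)[C:5](C)=[O:8]>>C[c:7]1[n:3][c:6](C2CC2)[c:5](C)[o:8]1`?

As drawn, from left to right, this step is a ring closure of a C-acyl nitrile ylide to an oxazole.

Which bonds does the drawing change? One bond forms, C7-O8, and none is drawn as breaking. The drawn bond orders change as well: C7-N3 is triple in the reactant and double in the product, C5-O8 drops to a single bond, and C6-C5 rises to a double bond.

What is the reactant? It is an open chain from C7 to O8, with two formal charges, plus on N3 and minus on C6. C7 carries a methyl group. C6 stands between N3 and C5 and carries a cyclopropyl group. C5 carries a second methyl group and the carbonyl oxygen O8.

What is the product? It is an oxazole with no formal charges, a five-membered ring of O8, C7, N3, C6 and C5 in that order.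

A barrier is counted from the reactant at its lowest located minimum; every barrier here is an electronic energy at B3LYP-D3(BJ)/def2-SVP; the structures are the gas-phase ones throughout, and a solvent model is laid on them in single-point calculations. The barrier of this step is 3.7 kcal/mol in the gas phase, 4.3 kcal/mol in a conductor-like polarizable continuum model of toluene, a shift of +0.6 kcal/mol with the change of medium. With 38 steps of this class counted, a median shift of +0.6 kcal/mol is found, and a span of +0.3 kcal/mol to +0.9 kcal/mol for eight of ten; this step is one of the counted; it lies within that span. For a further step that belongs to this class, the barrier in the gas phase plus 0.6 kcal/mol serves as the estimate of the one in the conductor-like model of toluene, the margin being 0.3 kcal/mol (so far does the span reach from its median); the margin speaks of the shift alone and leaves open whether the continuum model is right. For the step at hand, 3.7 kcal/mol plus 0.6 kcal/mol gives 4.3 kcal/mol, the very value computed in the conductor-like model of toluene, to the tenth; the barrier in the gas phase, left as it is, lies 0.6 kcal/mol from the value computed in the conductor-like model of toluene.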